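`CC[C@:3](CC(=O)C(F)(F)F)([CH2:9]C)[S@@:1](C)=[O:4]`

H9-O4 forms, H9-C9 breaks and C3-S1 breaks, and the labels on the drawn step mark their non-hydrogen atoms: `CC[C@:3](CC(=O)C(F)(F)F)([CH2:9]C)[S@@:1](C)=[O:4]>>CC/[C:3](CC(=O)C(F)(F)F)=[CH:9]/C.C[S:1][OH:4]`. The step drawn here, read from left to right, is a sulfoxide syn elimination.

On the left stands one molecule. Its sulfur, S1, carries a methyl group and O4, and it is attached to C3, a carbon with no hydrogen of its own. Besides S1, C3 holds an ethyl group, a methylene that leads on to a ketone with a trifluoromethyl group on its carbonyl carbon, and C9. C9 is the methylene of a second ethyl group on C3, with H9, one further hydrogen and a methyl group on it. On the right stand two molecules: the alkene `C/[CH:9]=[C:3](/CC)CC(=O)C(F)(F)F` and `C[S:1][OH:4]`, methanesulfenic acid. H9 comes off C9, so H9-C9 breaks, and it lands on O4, where H9-O4 forms a hydroxyl group. C3-S1 breaks as well, which takes sulfur away from the carbon skeleton. O4 remains bonded to S1, drawn with a double bond on the left and a single bond on the right. C9-C3 rises to a double bond, drawn with the methyl group on C9 and the ethyl group on C3 on opposite sides. The methylene arm to the ketone stands on the same side of that double bond as the methyl group on C9. S1 is drawn as a stereocentre on the left, and on the right it is a plain two-coordinate sulfur.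

The class is one in which one molecule becomes two; a single level serves throughout, B3LYP-D3(BJ)/def2-SVP in the gas phase, for geometries and harmonic frequencies too; each reaction energy is the difference between the separate, relaxed molecules of the two sides: what the product side has, less what the reactant side has; 298.15 K, every species an ideal gas at 1 atm. This step's reaction energy is 12.1 kcal/mol in electronic energy and -5.8 kcal/mol in free energy: a correction of -17.9 kcal/mol. -15.8 kcal/mol is the entropy term by itself: splitting one molecule into two trades vibration for translation and rotation; zero-point energy and thermal enthalpy make up the other -2.1 kcal/mol of the correction. Taking every class together, over 8,144 computed steps in which one molecule becomes two, none larger than 24 non-hydrogen atoms, around a median of -15.1 kcal/mol, four in five of the corrections lie from -17.1 kcal/mol to -13.3 kcal/mol; for a step whose class is not counted, that gives: electronic reaction energy less 15.1 kcal/mol, margin 2.0 kcal/mol. The margin is too narrow for some kinds of splitting, though, which take off about 18 kcal/mol. For the 93 steps counted in this class alone the correction has a median of -15.5 kcal/mol and spans -17.1 kcal/mol to -14.4 kcal/mol in four cases of five; the step told here stands under that range. The finer rule puts the reaction energy in free energy of a further step of the class at its electronic reaction energy less 15.5 kcal/mol, margin 1.6 kcal/mol, that range's farthest reach from its median; such a margin covers the correction alone and says nothing of how accurate either reaction energy is. This step by the coarser rule: -3.0 kcal/mol, against -5.8 kcal/mol from the calculation, a gap of 2.8 kcal/mol, outside that rule's margin of 2.0 kcal/mol. Worked with the class's median, 12.1 kcal/mol less 15.5 kcal/mol comes to -3.4 kcal/mol, 2.4 kcal/mol from the computed -5.8 kcal/mol, outside the class's margin of 1.6 kcal/mol; the nearer estimate is the class's.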